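What the forecaster could see: the two structures, the bonds that change, the level and the medium. What it could not see: any number from the calculation. The step as drawn is `C=[C-:3]/[N+:4](C)=[CH:5]/[CH2:8][C:9](N)=O>>C=[C:3]([C:9](N)=O)[N:4](C)[CH:5]=[CH2:8]`. Reading the drawing: C3 carries the formal negative charge and N4 the formal positive one, and N4 is bonded to C3, C5 and a methyl group. The carboxamide carbon C9 sits on C8 in the reactant and on C3 in the product, so C9-C3 forms and C9-C8 breaks. C5-C8 rises to a double bond and N4-C5 drops to a single bond, which leaves a product with no formal charges.

The forecaster pictured one cyclic transition state with C9 bridging C3 and C8. It reasoned that this arrangement should be easy to reach. The forecaster expected C3 to act as the nucleophile toward the electrophilic C9 while the bond to C8 was only partly stretched. It thought that C8 should end up in a new double bond to C5. The forecaster judged the step strongly exothermic from a high-energy starting point, and it concluded that the transition state should resemble the reactant. That picture would leave C9-C3 still long and C9-C8 only moderately stretched. It reasoned that the barrier should be that of a concerted shift from a reactive zwitterion.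

Now the calculation. The optimised structure at the top of the path has a single imaginary frequency of 603i cm-1, and the path runs in one stage. The breaking bond comes in two numbers, C9-C8 at 1.55 Å at the reactant end of the path and C9-C8 at 2.02 Å at the transition state. The forecast of 1.95 Å for C9-C8 was 0.07 Å too short, which counts as a hit. The new bond gets the same treatment, with C9-C3 at 1.52 Å at the product end of the path and C9-C3 at 2.45 Å at the transition state. The forecast of 2.25 Å for C9-C3 was 0.20 Å too short. On the mode itself, of the stretching of the two forming and breaking bonds in the imaginary mode, C9-C3 makes up 42%, and of the stretching of the two forming and breaking bonds in the imaginary mode, C9-C8 makes up 58%.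

One convention for the next numbers: bond orders are Wiberg bond orders in the IAO basis and charges are IAO charges, at B3LYP-D3(BJ)/def2-SVP. The forming and breaking bonds show C9-C3 with a bond order of 0.29 at the transition state and C9-C8 with a bond order of 0.48. The two bonds at C5 show C5-C8 with a bond order of 1.38 and N4-C5 with a bond order of 1.24. On C3 the calculation has a charge of -0.21 e on C3 at the reactant end of the path and a charge of -0.10 e on C3 at the transition state. C9 carries a charge of 0.43 e on C9 at the reactant end of the path and a charge of 0.37 e on C9 at the transition state. Back to the bonds: C9-C3 stands at 30% of its change in bond order, and C9-C8 stands at 48% of its change in bond order. The two forming and breaking bonds have made 39% of their change in bond order on average. As for where the saddle point lies along the path, the blind forecast that the transition state would be early holds: the saddle point is early.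

That leaves the height of the climb. The level is ωB97M-V/def2-TZVP//B3LYP-D3(BJ)/def2-SVP in the gas phase and the energies are given in electronic energy, unless something else is named; a barrier is counted from the minimum at the reactant end of the path. The climb comes out as a barrier of 52.3 kcal/mol in electronic energy above the minimum at the reactant end of the path at ωB97M-V/def2-TZVP//B3LYP-D3(BJ)/def2-SVP in the gas phase. The blind forecast of 22.0 kcal/mol for the barrier in electronic energy above the minimum at the reactant end of the path at ωB97M-V/def2-TZVP//B3LYP-D3(BJ)/def2-SVP in the gas phase was 30.3 kcal/mol too low.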